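I start with what is drawn. The dipole is `C[CH:7]=[N+:9]=[N-:8]`. C7 carries a methyl group and a hydrogen, and N9 sits between C7 and the terminal N8. The alkene is `[CH2:3]=[CH:5]SC`. C3 is a plain methylene end, and C5 carries the methylthio group. The product is `CS[C@@H:5]1[CH2:3][C@@H:7](C)[N:9]=[N:8]1`, a ring of five atoms. I commit to the bonds. C7-C3 forms. N8-C5 forms. C3-C5 and C7-N9 each drop to a single bond. The reacting atoms close a ring of five at the transition state.

How high should the climb be? The forecaster reasoned that the methylthio group would speed the addition less than a carbonyl or cyano group would. It thought the methyl group on C7 would add some cost of its own. An acrylate partner was expected to react more easily than this alkene. For the reaction energy, the forecaster argued that two pi bonds would be traded for two sigma bonds, so that the step should release energy. It expected the loss of the diazo stabilization to temper that release.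

Now I need a convention for the energies: barriers are counted from the separated molecules; unless something else is named they are given in electronic energy, in the gas phase, at ωB97M-V/def2-TZVP//B3LYP-D3(BJ)/def2-SVP. The calculation gives a barrier of 13.0 kcal/mol in electronic energy above the separated molecules at ωB97M-V/def2-TZVP//B3LYP-D3(BJ)/def2-SVP in the gas phase. On the height: the blind forecast of 16.0 kcal/mol for the barrier in electronic energy above the separated molecules at ωB97M-V/def2-TZVP//B3LYP-D3(BJ)/def2-SVP in the gas phase came out 3.0 kcal/mol too high. For the product side the calculation gives a reaction energy of -42.1 kcal/mol in electronic energy between the separate, relaxed molecules of the two sides at ωB97M-V/def2-TZVP//B3LYP-D3(BJ)/def2-SVP in the gas phase. On that energy: the blind forecast of -35.0 kcal/mol for the reaction energy in electronic energy between the separate, relaxed molecules of the two sides at ωB97M-V/def2-TZVP//B3LYP-D3(BJ)/def2-SVP in the gas phase came out 7.1 kcal/mol too high.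

From where do I count? The two partners can form a complex, and that is a second starting point. From there the calculation gives a barrier of 17.2 kcal/mol in electronic energy above the complex of the two partners at ωB97M-V/def2-TZVP//B3LYP-D3(BJ)/def2-SVP in the gas phase. At the level of the geometry itself, counted from the complex of the two partners the barrier in electronic energy at B3LYP-D3(BJ)/def2-SVP in the gas phase is 5.9 kcal/mol higher than counted from the separated molecules. The depth of the complex is no sharp number here: in a double-zeta basis close partners borrow each other's basis functions, and that lowers both the complex and the transition state by a few kcal/mol against the separated molecules.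

Next I keep the geometry and change the level. The calculation shows that on this one geometry the barrier in electronic energy above the separated molecules in the gas phase comes to 9.4 kcal/mol at B3LYP-D3(BJ)/def2-SVP, 11.4 kcal/mol at B3LYP-D3(BJ)/def2-TZVP, 14.2 kcal/mol at M06-2X/def2-TZVP, 12.6 kcal/mol at ωB97X-D/def2-SVP and 13.0 kcal/mol at ωB97M-V/def2-TZVP. I take the shifts one by one. With the other basis, going from B3LYP-D3(BJ)/def2-SVP to B3LYP-D3(BJ)/def2-TZVP//B3LYP-D3(BJ)/def2-SVP, in electronic energy in the gas phase, raises the barrier by 2.1 kcal/mol. With another functional, going from B3LYP-D3(BJ)/def2-SVP to M06-2X/def2-TZVP//B3LYP-D3(BJ)/def2-SVP, in electronic energy in the gas phase, raises the barrier by 4.9 kcal/mol. And for the remaining one, going from B3LYP-D3(BJ)/def2-SVP to ωB97X-D/def2-SVP//B3LYP-D3(BJ)/def2-SVP, in electronic energy in the gas phase, raises the barrier by 3.3 kcal/mol.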